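The bonds to sort out in `Cc1ccc([C:4]2=[CH:6][CH:5]=[CH:1][C@@:9]2(C)[CH:2]=O)cc1>>Cc1ccc([C@:4]2([CH:2]=O)[CH:6]=[CH:5][CH:1]=[C:9]2C)cc1` are C2-C4, to be made, and C2-C9, to be broken. The step drawn here, read from left to right, is a [1,5]-sigmatropic shift of an acyl group around a cyclopentadiene ring.

The reactant is a cyclopentadiene: a five-membered carbon ring of C4, C6, C5, C1 and C9, with C4-C6 and C5-C1 drawn as its two double bonds and C6-C5 and C1-C9 drawn as single bonds. C9 is the one ring carbon with no double bond. It is quaternary and a stereocentre, with four carbon neighbours: C4 and C1 in the ring, a methyl group, and C2. C2 is the carbon of a formyl group, carrying one hydrogen and a doubly bonded oxygen, and this formyl group is the acyl group of the shift. C4 carries a para-tolyl group, and C6, C5 and C1 carry one hydrogen each. C4 and C9 are ring neighbours, and the ring bond between them is drawn single on both sides. So C2 leaves C9 and lands on the adjacent ring carbon, keeping its hydrogen and its oxygen. In the same step C9-C1 rises to a double bond and C6-C5 rises to a double bond, while C4-C6 drops to a single bond and C5-C1 drops to a single bond. The product is an isomeric cyclopentadiene whose quaternary stereocentre is C4, bearing the formyl and para-tolyl groups, while C9 is now a doubly bonded ring carbon that keeps its methyl group.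

Counted from the reactant at its lowest located minimum: electronic energies, gas phase, geometries from B3LYP-D3(BJ)/def2-SVP throughout. From B3LYP-D3(BJ)/def2-SVP to B3LYP-D3(BJ)/def2-TZVP this step's barrier goes from 17.3 kcal/mol to 17.0 kcal/mol: by -0.3 kcal/mol. In its class, 136 steps computed alike, the same change comes to +0.3 kcal/mol in the median and to between -0.4 kcal/mol and +0.8 kcal/mol in eight of ten: this step lies inside that span. Between B3LYP-D3(BJ)/def2-SVP and B3LYP-D3(BJ)/def2-TZVP the class's median move is small, +0.3 kcal/mol: on a next step of this class computed alike it is the allowance that counts: 0.7 kcal/mol around the barrier at B3LYP-D3(BJ)/def2-SVP with the median added, as in eight of ten or more of these steps. For this step the sum is 17.6 kcal/mol and the barrier at B3LYP-D3(BJ)/def2-TZVP 17.0 kcal/mol: 0.6 kcal/mol apart, within the allowance; taken as it is, the barrier at B3LYP-D3(BJ)/def2-SVP misses that at B3LYP-D3(BJ)/def2-TZVP by 0.3 kcal/mol; this step is itself among the 136 steps counted.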